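`N[C:2](=O)/[C:7](O)=[CH:1]\[OH:6]`

Keep your eye on the bonds to be made and broken among C2, C7, C1 and O6 as you read `N[C:2](=O)/[C:7](O)=[CH:1]\[OH:6]>>N[C:2](=O)[OH:6].O[C:7]#[CH:1]`. The steps classed with this one are steps that start from one molecule, taken from a public data set and computed anew; they share one pattern of bonds with it: a carbon-oxygen bond forms, a carbon-carbon bond breaks, a carbon-oxygen bond breaks and a carbon-carbon double bond becomes a triple bond. Of a structure only the changing bonds, and which of them have an atom in common, decide on membership; 10 non-hydrogen atoms is the largest member's size. What is the reactant? You are looking at one open-chain molecule, an amide whose carbonyl carbon C2 bears an amino group and a doubly bonded oxygen and is joined to C7. C7 carries a hydroxyl group and is double-bonded to C1, and C1 carries one hydrogen and the hydroxyl oxygen O6. As drawn, C2 and O6 stand on the same side of the C7-C1 double bond. Which bonds change? C2-O6 forms, C2-C7 breaks, C1-O6 breaks, and C7-C1 rises to a triple bond. How are these atoms linked at the saddle point? There C2, C7, C1 and O6 make up a ring of four atoms. And what do you get at the end? You get two molecules. One is carbamic acid, and what is new in it is the hydroxyl group of O6 on C2. The other is ethynol, where C7 and C1 now share the triple bond, with a hydroxyl group on C7 and a hydrogen on C1. The two barriers told here count from the minimum at the reactant end of the path; in this class one molecule passes through the saddle point; all at B3LYP-D3(BJ)/def2-SVP, geometries and harmonic frequencies too, as an ideal gas at 298.15 K and 1 atm. A Gibbs free energy of activation adds to the electronic barrier the changes in zero-point energy, thermal enthalpy and, times minus the temperature, entropy. The electronic barrier of this step, 95.2 kcal/mol, becomes 91.0 kcal/mol in free energy: the correction amounts to -4.2 kcal/mol. -0.6 kcal/mol is the entropy term by itself: translation and nearly all rotation of the single molecule carry through to the saddle point unchanged. Over 78 counted steps of the class: a median correction of -3.0 kcal/mol, -4.5 kcal/mol to -2.0 kcal/mol for four in five; this step's correction lies inside that range. A margin of 1.5 kcal/mol around the electronic barrier less 3.0 kcal/mol took in at least four in five of these steps: keep it for a further step. 95.2 kcal/mol less 3.0 kcal/mol leaves 92.2 kcal/mol; computed: 91.0 kcal/mol; the gap, 1.2 kcal/mol, lies inside the margin.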